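The reactant end of the path holds two partners, each with its drawn bonds intact. The reaction as drawn is `COC(=O)[N-:1][N+:6](C)=[CH2:2].CC(=O)[C:7](C)=[CH2:4]>>COC(=O)[N:1]1[N:6](C)[CH2:2][C@:7](C)(C(C)=O)[CH2:4]1`. The step drawn here, read from left to right, is a 1,3-dipolar cycloaddition of an azomethine imine to an alkene.

One partner, `COC(=O)[N-:1][N+:6](C)=[CH2:2]`, is the dipole: N1 bears the formal negative charge and a methoxycarbonyl group, the middle atom N6 bears the formal positive charge and a methyl group, and C2 is a methylene end joined to N6 by a double bond. The other partner, `CC(=O)[C:7](C)=[CH2:4]`, is the alkene: C7 bears a methyl group and an acetyl group, and C4 is a methylene end joined to C7 by a double bond.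

Reading across the arrow, C2-C7 forms and N1-C4 forms, so each end of the dipole gains a new bond to one alkene carbon. C2-N6 drops to a single bond, and C7-C4 drops to a single bond. The product, `COC(=O)[N:1]1[N:6](C)[CH2:2][C@:7](C)(C(C)=O)[CH2:4]1`, carries a five-membered ring with its two nitrogen atoms adjacent. In that ring the formal charges of N1 and N6 are gone, and C7 has become a carbon with four carbon neighbours, drawn with a defined configuration. The methoxycarbonyl group on N1 and the acetyl group on C7 keep their drawn bonds in the product.

The drawing gives the connectivity and leaves the path open. The level is B3LYP-D3(BJ)/def2-SVP in the gas phase and the energies are given in electronic energy, unless something else is named; a barrier is counted from the complex of the two partners. The bond orders are of Wiberg's kind, in the IAO basis.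

On the climb the atoms to read are N1 and C4, with C2 and C7 beside them: at 26% of the stretch of the path in which the bonds change the electronic energy at B3LYP-D3(BJ)/def2-SVP in the gas phase is 3.0 kcal/mol above the complex of the two partners, with C2-C7 at 2.62 Å (bond order 0.13), N1-C4 at 2.19 Å (0.27). Where on the path does the transition state lie? The transition state comes at 38% of the stretch of the path in which the bonds change. The optimised structure there is endo and s-cis, with the acetyl group as the reference group on the alkene. How far have the two forming bonds changed at that structure? The two forming bonds have made 29% of their change in bond order at the transition state, on average: by that measure (under 40% early, over 60% late) it is early; where it lies on the way, in per cent of the stretch, is another measure. The path runs in two stages through a single transition state, with no minimum between them.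

How high does the transition state stand? The climb comes out as a barrier in electronic energy above the complex of the two partners at B3LYP-D3(BJ)/def2-SVP in the gas phase that comes to 3.7 kcal/mol. Beside it stands a barrier in electronic energy above the complex of the two partners at ωB97M-V/def2-TZVP//B3LYP-D3(BJ)/def2-SVP in the gas phase that comes to 6.2 kcal/mol.

Then C2-C7 and N1-C4 are again the bonds to read: at 99% of the stretch of the path in which the bonds change the electronic energy at B3LYP-D3(BJ)/def2-SVP in the gas phase is 29.6 kcal/mol below the complex of the two partners, with C2-C7 at 1.69 Å (bond order 0.86), N1-C4 at 1.51 Å (0.94). The point at 99% of that stretch is not the path's end: its energy stands 6.6 kcal/mol above the minimum at the product end of the path. Overall the calculation finds a -36.2 kcal/mol reaction energy in electronic energy between the minima at the two ends of the path at B3LYP-D3(BJ)/def2-SVP in the gas phase.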